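`C[C:5](N)([CH2:9][OH:7])[CH2:3]O`

The bonds that have to be made and broken lie among four labelled atoms, C3, C5, C9 and O7, in the reaction `C[C:5](N)([CH2:9][OH:7])[CH2:3]O>>C[C:5](N)([OH:7])[CH2:9][CH2:3]O`. The class of this step gathers steps that start from one molecule, drawn from two public data sets and recomputed at one level, in each of which, as here, a carbon-carbon bond forms, a carbon-oxygen bond forms, a carbon-carbon bond breaks and a carbon-oxygen bond breaks. Of a structure only the changing bonds, and which of them have an atom in common, decide on membership; 10 non-hydrogen atoms is the largest member's size.

The reactant `C[C:5](N)([CH2:9][OH:7])[CH2:3]O` is an open-chain amino diol built on the quaternary carbon C5. C5 bears a methyl group, an amino group and two hydroxymethyl arms: one arm is the methylene carbon C9 with its hydroxyl oxygen O7, the other is the methylene carbon C3 with a hydroxyl oxygen that carries no label. Two bonds break: C5-C3 breaks and C9-O7 breaks. Two bonds form: C9-C3 forms and C5-O7 forms. At the saddle point the reacting atoms C5, C3, C9 and O7 form a ring of four atoms. The product `C[C:5](N)([OH:7])[CH2:9][CH2:3]O` is new in its unbranched chain of four carbons, in which C9 is a methylene carbon bound to C5 and to C3 and bears no oxygen. C5 now carries the hydroxyl oxygen O7 and the amino group on one carbon, and C3 is bound to C9 in place of C5.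

In this class one molecule passes through the saddle point; level, geometries and harmonic frequencies: B3LYP-D3(BJ)/def2-SVP, gas phase; both barriers count from the minimum at the reactant end of the path. The zero-point energy is the vibrational energy left at absolute zero; the saddle point's share less the starting point's is added to the electronic barrier. This step's barrier is 94.0 kcal/mol in electronic energy and 89.1 kcal/mol with zero-point energy: a correction of -4.9 kcal/mol. 92 steps of the class are counted: their median correction is -4.3 kcal/mol, and four of five run from -5.2 kcal/mol to -3.1 kcal/mol; this step's correction lies inside that range. Taking 4.3 kcal/mol off the electronic barrier of each of these steps gave the one with zero-point energy to within 1.2 kcal/mol in at least four cases in five: the margin to keep. Applied here the rule yields 89.7 kcal/mol, the calculation 89.1 kcal/mol; that leaves 0.6 kcal/mol, which is inside the margin.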